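`C/[CH:2]=[CH:6]/[CH:10]=[CH:8]\[CH:7]=[CH:1]/[CH2:9]c1ccccc1`

Let's start with what sits at the two ends of the chain. C9 is a methylene carbon that carries the phenyl ring, and C2, at the other end of the triene, carries the methyl group. We write the step out in full: `C/[CH:2]=[CH:6]/[CH:10]=[CH:8]\[CH:7]=[CH:1]/[CH2:9]c1ccccc1>>C[CH2:2]\[CH:6]=[CH:10]/[CH:8]=[CH:7]\[CH:1]=[CH:9]\c1ccccc1`.

As drawn, from left to right, this step is a [1,7]-sigmatropic hydrogen shift.

As drawn, H9-C9 breaks and H9-C2 forms in the same step. C9-C1, C7-C8 and C10-C6 each rise to a double bond, while C6-C2, C8-C10 and C1-C7 each drop to a single bond. The phenyl ring is now attached directly to the chain of double bonds.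

What should this cost? The forecaster reasoned that the phenyl ring would spread any partial charge or radical character at C9. It expected the methyl group to give slight help to the new saturated centre at C2. Both ends of the chain should therefore ease the barrier. For the energy balance, the forecaster argued that the new conjugation with the phenyl ring would outweigh the loss of the methyl-bearing alkene end. The product should then lie below the reactant.

Before we put an energy on the board, we fix the convention: energies are given in electronic energy at ωB97M-V/def2-TZVP//B3LYP-D3(BJ)/def2-SVP in the gas phase, unless something else is named, and a barrier is counted from the reactant at its lowest located minimum.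

The saddle point of our hydrogen shift carries a barrier in electronic energy above the reactant at its lowest located minimum at ωB97M-V/def2-TZVP//B3LYP-D3(BJ)/def2-SVP in the gas phase that comes to 26.6 kcal/mol.

The blind forecast of 22.0 kcal/mol for the barrier in electronic energy above the reactant at its lowest located minimum at ωB97M-V/def2-TZVP//B3LYP-D3(BJ)/def2-SVP in the gas phase came out 4.6 kcal/mol too low.

Now we walk through the kinds of energy, starting from that bare electronic value. With zero-point energy included, we have a barrier in electronic energy with zero-point energy above the reactant at its lowest located minimum at ωB97M-V/def2-TZVP//B3LYP-D3(BJ)/def2-SVP in the gas phase that comes to 23.9 kcal/mol. Enthalpy gives a barrier in enthalpy above the reactant at its lowest located minimum at ωB97M-V/def2-TZVP//B3LYP-D3(BJ)/def2-SVP in the gas phase that comes to 23.1 kcal/mol. Free energy with harmonic vibrations comes next, as a barrier in free energy (harmonic, 1 atm) above the reactant at its lowest located minimum at ωB97M-V/def2-TZVP//B3LYP-D3(BJ)/def2-SVP in the gas phase that comes to 26.4 kcal/mol.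

The treatment of low modes after Grimme places each vibration's entropy between that of a harmonic oscillator and that of a free rotor, closer to the rotor the softer the vibration, while zero-point energy and enthalpy stay harmonic. With that treatment we reach a barrier in free energy (low modes after Grimme, 1 atm) above the reactant at its lowest located minimum at ωB97M-V/def2-TZVP//B3LYP-D3(BJ)/def2-SVP in the gas phase that comes to 25.4 kcal/mol.

The standard state is the last thing to change. For the harmonic case we now write a barrier in free energy (harmonic, 1 M) above the reactant at its lowest located minimum at ωB97M-V/def2-TZVP//B3LYP-D3(BJ)/def2-SVP in the gas phase that comes to 26.4 kcal/mol. For the Grimme case we write a barrier in free energy (low modes after Grimme, 1 M) above the reactant at its lowest located minimum at ωB97M-V/def2-TZVP//B3LYP-D3(BJ)/def2-SVP in the gas phase that comes to 25.4 kcal/mol.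

Next we ask where the count begins. The minimum at the reactant end of the path is a starting point of its own. Counting from there, we get a barrier in electronic energy above the minimum at the reactant end of the path at ωB97M-V/def2-TZVP//B3LYP-D3(BJ)/def2-SVP in the gas phase that comes to 21.3 kcal/mol.

That leaves the question of where the step leads. We find a reaction energy in electronic energy between the minima at the two ends of the path at ωB97M-V/def2-TZVP//B3LYP-D3(BJ)/def2-SVP in the gas phase that comes to -1.7 kcal/mol. We also have a reaction energy in electronic energy between the minima at the two ends of the path at B3LYP-D3(BJ)/def2-SVP in the gas phase that comes to -4.0 kcal/mol. We record a reaction energy in electronic energy between the separate, relaxed molecules of the two sides at ωB97M-V/def2-TZVP//B3LYP-D3(BJ)/def2-SVP in the gas phase that comes to -1.5 kcal/mol.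

The blind forecast of -5.0 kcal/mol for the reaction energy in electronic energy between the separate, relaxed molecules of the two sides at ωB97M-V/def2-TZVP//B3LYP-D3(BJ)/def2-SVP in the gas phase came out 3.5 kcal/mol too low.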